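Put the two molecules on the board and read them before you do anything else. One is `[CH:2]#[N+:4][CH2-:9]`. Its three heavy atoms form a chain: C2 carries one hydrogen and a triple bond to N4, N4 carries the formal positive charge, and C9 is a methylene end with the formal negative charge. The other is `FC[C:7]#[CH:1]`. Here C1 is the terminal carbon of the triple bond and bears only hydrogen, while C7 is the internal carbon and bears the fluoromethyl group. Nothing else sits on the reacting atoms.

Which atoms have to meet? The chain offers you two ends, C2 and C9, and the triple bond offers you two carbons, C1 and C7. Join end to end and a ring closes through N4. How many ways can you do that? Two. On path 2, drawn in full as `[CH:2]#[N+:4][CH2-:9].FC[C:7]#[CH:1]>>FC[C:7]1=[CH:1][CH2:9][N:4]=[CH:2]1`, C2-C7 forms and C9-C1 forms, giving `FC[C:7]1=[CH:1][CH2:9][N:4]=[CH:2]1`, where C7 with its fluoromethyl group is bonded to C2. On path 1, drawn as `[CH:2]#[N+:4][CH2-:9].FC[C:7]#[CH:1]>>FC[C:7]1=[CH:1][CH:2]=[N:4][CH2:9]1`, the pairing is crossed: C2-C1 forms and C9-C7 forms, giving `FC[C:7]1=[CH:1][CH:2]=[N:4][CH2:9]1`, where C7 with its fluoromethyl group is bonded to C9. Either way the product as drawn holds a five-membered ring.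

What would you expect from the structures alone? The forecaster reasoned that C9 would be the soft, nucleophilic end of the chain and C2 the electrophilic one. The forecaster reasoned that the fluoromethyl group should act as a weak acceptor and polarise the empty orbital of the alkyne toward C1. C1 should also be the open end of the two. The forecaster argued that C9 should therefore pair with C1 and C2 with C7. Path 1 would reverse that pairing and put C9 beside the carbon carrying the fluoromethyl group. The forecaster expected that path 2 would have the lower barrier, and it guessed a size for the gap.

Barriers are counted from the separated molecules; unless something else is named they are given in electronic energy, in the gas phase, at ωB97M-V/def2-TZVP//B3LYP-D3(BJ)/def2-SVP. Now the order of the two barriers: the blind forecast that path 2 would have the lower barrier holds: the barrier in electronic energy above the separated molecules at ωB97M-V/def2-TZVP//B3LYP-D3(BJ)/def2-SVP in the gas phase on path 1, 6.5 kcal/mol, is higher than that on path 2, 5.3 kcal/mol. The blind forecast of 1.5 kcal/mol for the gap by which path 2 would lie below the other, both barriers taken in electronic energy above the separated molecules at ωB97M-V/def2-TZVP//B3LYP-D3(BJ)/def2-SVP in the gas phase, came out 0.3 kcal/mol too large, which counts as a hit.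

Next, walk each path out to its transition state. What should you look at there? The two forming bonds on each path. By bond order is meant the Wiberg bond order in the IAO basis, at B3LYP-D3(BJ)/def2-SVP. Begin with path 1. In the calculation, C9-C7 at the transition state of path 1, 2.57 Å, is longer than C2-C1, 2.39 Å. At the same point, measured by bond order, at the transition state of path 1, C2-C1 and C9-C7 are about equally far along. Now turn to path 2, and look at the same two kinds of contact. Here C2-C7 at the transition state of path 2, 2.48 Å, is longer than C9-C1, 2.41 Å.

Where do these saddle points sit along their paths? The transition state is early in both paths. And if you set the two side by side? The two paths are about the same in the mean share of their change in bond order that the two forming bonds have made and the synchronicity, all at the transition state.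

Where does that leave the fork? Path 2 is favoured over path 1, of the paths computed: the barrier in electronic energy above the separated molecules at ωB97M-V/def2-TZVP//B3LYP-D3(BJ)/def2-SVP in the gas phase of path 2 lies 1.2 kcal/mol below that of path 1.

What about the two rings at the far end of each path? Here the reaction energy in electronic energy between the separate, relaxed molecules of the two sides at ωB97M-V/def2-TZVP//B3LYP-D3(BJ)/def2-SVP in the gas phase on path 1, -97.3 kcal/mol, and that on path 2, -97.0 kcal/mol, are about the same.

One last pair of barriers for you to set beside those: the barrier in electronic energy above the separated molecules at B3LYP-D3(BJ)/def2-SVP in the gas phase on path 1, 4.1 kcal/mol, and that on path 2, 3.2 kcal/mol, are about the same.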